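`N#Cc1ccc([C@@H:6]2[CH:1]=[CH:5][CH2:2][S@:4](=O)[O:7]2)cc1`

Two bonds have to break, C2-S4 and C6-O7, while C2-C5, C1-C6 and O7-S4 have to be made into double bonds in `N#Cc1ccc([C@@H:6]2[CH:1]=[CH:5][CH2:2][S@:4](=O)[O:7]2)cc1>>N#Cc1ccc(/[CH:6]=[CH:1]\[CH:5]=[CH2:2])cc1.O=[S:4]=[O:7]`. The step drawn here, read from left to right, is a retro-hetero-Diels-Alder loss of sulfur dioxide from a sultine to a diene. The reactant `N#Cc1ccc([C@@H:6]2[CH:1]=[CH:5][CH2:2][S@:4](=O)[O:7]2)cc1` holds a six-membered ring, which runs C6, C1, C5, C2, S4, O7 and back to C6. C6 is a stereocentre that bears one hydrogen and a benzene ring, and that benzene ring carries a cyano group para to C6. C1 and C5 each bear one hydrogen and share the only carbon-carbon double bond of the six-membered ring. C2 is a methylene group between C5 and S4. S4 is a second stereocentre: it bears C2, the ring oxygen O7 and an exocyclic oxygen drawn with a double bond. The two breaking bonds are the links from carbon to the sulfur and oxygen of the ring, C2-S4 on one side and C6-O7 on the other. With both gone, S4 leaves with its two oxygens as `O=[S:4]=[O:7]`, and O7-S4 rises to a double bond. In the carbon chain, C2-C5 rises to a double bond, C1-C6 rises to a double bond, and C5-C1 drops to a single bond. The new molecule `[CH2:2]=[CH:5]/[CH:1]=[CH:6]\c1ccc(C#N)cc1` is an open-chain diene: C2 is now a terminal methylene group, C6 is a vinylic carbon bearing the cyano-substituted benzene ring, and that ring and C5 stand cis across C1-C6. At the saddle point the reacting atoms form a ring of six atoms, and the shape is exo. Gas phase, electronic energies, barriers from the reactant at its lowest located minimum; the geometries come from B3LYP-D3(BJ)/def2-SVP. This step's barrier is 27.6 kcal/mol at M06-2X/def2-TZVP and 27.7 kcal/mol at ωB97M-V/def2-TZVP: it moves by +0.1 kcal/mol. The class's own record, 78 steps computed alike: a median move of -0.1 kcal/mol, eight of ten from -0.9 kcal/mol to +0.5 kcal/mol: this step lies inside that span. Between M06-2X/def2-TZVP and ωB97M-V/def2-TZVP the class's median move is small, -0.1 kcal/mol: on a next step of this class computed alike it is the allowance that counts: 0.8 kcal/mol around the barrier at M06-2X/def2-TZVP with the median added, as in eight of ten or more of these steps. For this step too the sum came within the allowance: 27.5 kcal/mol, 0.2 kcal/mol from its barrier at ωB97M-V/def2-TZVP.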